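`C[N+:2](C)([CH2:1][C:6](C(F)(F)C(F)(F)F)=[CH2:8])[O-:5]`

Bonds to track, my notes on this one: C8-O5 and C1-N2, in `C[N+:2](C)([CH2:1][C:6](C(F)(F)C(F)(F)F)=[CH2:8])[O-:5]>>C[N:2](C)[O:5][CH2:8][C:6](C(F)(F)C(F)(F)F)=[CH2:1]`.

The step drawn here, read from left to right, is a [2,3]-Meisenheimer rearrangement of an allylic amine oxide.

The left side is a single molecule, `[CH2:8]=[C:6]([CH2:1][N+:2](C)(C)[O-:5])C(F)(F)C(F)(F)F`, neutral overall but with separated formal charges: plus on N2, minus on O5. N2 carries two methyl groups and, through the bond that matters here, C1. C1 is a methylene carbon joined to C6, and C8 is the terminal methylene carbon, double-bonded to C6. Reading along the skeleton gives a chain of five atoms, O5, N2, C1, C6, C8, and the two ends of that chain are the atoms that get bonded. C6 also bears a pentafluoroethyl group, attached through its difluoromethylene carbon, with a trifluoromethyl group at the other end.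

The right side is again a single molecule, `[CH2:1]=[C:6]([CH2:8][O:5][N:2](C)C)C(F)(F)C(F)(F)F`, a hydroxylamine ether with no formal charges. C8-O5 forms, and C8 is now a methylene carbon attached to oxygen. C1-N2 breaks, and C1 is now the terminal methylene carbon. In the carbon frame, C6-C1 rises to a double bond and C8-C6 drops to a single bond. One new sigma bond and one lost sigma bond, then, with O5 as the atom bridging N2 and C8 on the product side.

The class is one in which one molecule becomes another; a reaction energy here is the product side's energy less the reactant side's, taken between the reactant and the product, each at its lowest located minimum; energies, geometries and harmonic frequencies alike come from B3LYP-D3(BJ)/def2-SVP, gas phase.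

The electronic reaction energy of this step, -15.0 kcal/mol, becomes -15.5 kcal/mol with zero-point energy: the correction amounts to -0.5 kcal/mol.

Every vibration keeps some energy even at absolute zero, its zero-point energy, and the correction is the change of that energy; no molecule is gained or lost here, so the correction reflects stiffer or softer vibrations, not more or fewer of them.

Taking every class together, over 17,607 computed steps in which one molecule becomes another, none larger than 26 non-hydrogen atoms, the middle one of the corrections is 0.0 kcal/mol; four in five stay between -0.9 kcal/mol and +1.9 kcal/mol; so the rule by the count of molecules reads, for a step of no known class: its electronic reaction energy unchanged, with 1.9 kcal/mol as the margin.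

The 91 steps counted for this class have their median correction at -0.6 kcal/mol, and four in five of the corrections lie between -1.0 kcal/mol and -0.1 kcal/mol; this step lies inside that range.

With the class known, take 0.6 kcal/mol off a further step's electronic reaction energy to get the one with zero-point energy, with a margin of 0.5 kcal/mol (how far that range reaches from its median: at least four in five of the counted steps stay within that margin); the two margins come from how far the corrections scatter; the error of the level itself is in neither; this class's margin exceeds half of its median correction (0.5 kcal/mol against 0.6 kcal/mol): four in five counted steps are corrected the same way, by anything from -1.0 kcal/mol to -0.1 kcal/mol, so the class's rule gives the sign rather than the amount.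

Worked on this step, the rule by the count of molecules keeps -15.0 kcal/mol; the calculation has -15.5 kcal/mol; the two lie 0.5 kcal/mol apart, inside the count's margin of 1.9 kcal/mol.

Worked with the class's median, -15.0 kcal/mol less 0.6 kcal/mol comes to -15.6 kcal/mol, which lies 0.1 kcal/mol from the computed -15.5 kcal/mol, inside the class's margin of 0.5 kcal/mol; here the class's rule comes nearer.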